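Start with what is drawn in `FC(F)(F)c1cccc(/[CH:7]=[CH:8]\[CH2:2][O:1][C:9]#[N:6])c1>>FC(F)(F)c1cccc([C@@H:7]([N:6]=[C:9]=[O:1])[CH:8]=[CH2:2])c1`. On the left, a benzene ring carries a trifluoromethyl group on one carbon and, meta to it, the alkene carbon C7. C7 is double-bonded to C8, and C8 is joined to the methylene carbon C2. C2 carries the oxygen O1, and O1 carries the cyano group, with C9 as its carbon and N6 as its nitrogen. On the right, the same benzene ring sits on C7, which now bears N6 as well, and the alkene stands at the end of the chain, between C8 and C2.

As drawn, from left to right, this step is a [3,3]-sigmatropic rearrangement of an allylic cyanate or thiocyanate to an isocyanate or isothiocyanate.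

Two bonds are at stake as drawn: N6-C7 forms and O1-C2 breaks. The drawing asks for more. C9-O1 rises to a double bond, C2-C8 rises to a double bond, C8-C7 drops to a single bond, and N6-C9 goes from triple to double. C7 ends up with four different substituents.

The saddle point and the minima on both sides were optimised at B3LYP-D3(BJ)/def2-SVP, and at that saddle point the reacting atoms form a ring of six atoms. Every other level here is a single point on those geometries. When I plan a route, a barrier is a number I carry around with its level attached. How high is the barrier for this step? How far does that number differ when the level changes? And how far does the energy between reactant and product differ?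

For what comes next, unless something else is named, an energy here is an electronic energy at B3LYP-D3(BJ)/def2-SVP in the gas phase and a barrier is counted from the reactant at its lowest located minimum.

Take the differences before the heights. Going from B3LYP-D3(BJ)/def2-SVP to M06-2X/6-31G(d)//B3LYP-D3(BJ)/def2-SVP, in electronic energy in the gas phase, raises the barrier, counted from the reactant at its lowest located minimum, by 8.0 kcal/mol. For the other single-point level, going from B3LYP-D3(BJ)/def2-SVP to PBE0-D3(BJ)/def2-TZVP//B3LYP-D3(BJ)/def2-SVP, in electronic energy in the gas phase, raises the barrier, counted from the reactant at its lowest located minimum, by 1.1 kcal/mol.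

Now the heights themselves. At the level of the geometries, the calculation has a 14.4 kcal/mol barrier in electronic energy above the reactant at its lowest located minimum at B3LYP-D3(BJ)/def2-SVP in the gas phase. On the first single point, the step faces a 22.4 kcal/mol barrier in electronic energy above the reactant at its lowest located minimum at M06-2X/6-31G(d)//B3LYP-D3(BJ)/def2-SVP in the gas phase. The second single point gives a 15.5 kcal/mol barrier in electronic energy above the reactant at its lowest located minimum at PBE0-D3(BJ)/def2-TZVP//B3LYP-D3(BJ)/def2-SVP in the gas phase.

Then the two ends of the step, the cyanate on the left and the isocyanate on the right. Between them the calculation has a -28.0 kcal/mol reaction energy in electronic energy between the reactant and the product, each at its lowest located minimum at B3LYP-D3(BJ)/def2-SVP in the gas phase. The first single point comes to a -23.0 kcal/mol reaction energy in electronic energy between the reactant and the product, each at its lowest located minimum at M06-2X/6-31G(d)//B3LYP-D3(BJ)/def2-SVP in the gas phase. The second comes to a -28.4 kcal/mol reaction energy in electronic energy between the reactant and the product, each at its lowest located minimum at PBE0-D3(BJ)/def2-TZVP//B3LYP-D3(BJ)/def2-SVP in the gas phase.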